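`CC(C)(C)[N+:4](=[CH2:2])[O-:8].O=C(C(F)(F)F)[CH:6]=[CH2:7]`

Take nothing on trust, and begin with the ring of five atoms in which the bonds change: C2, N4, O8, C6 and C7. The reaction as drawn is `CC(C)(C)[N+:4](=[CH2:2])[O-:8].O=C(C(F)(F)F)[CH:6]=[CH2:7]>>CC(C)(C)[N:4]1[CH2:2][CH2:7][C@H:6](C(=O)C(F)(F)F)[O:8]1`. The step drawn here, read from left to right, is a 1,3-dipolar cycloaddition of a nitrone to an alkene.

Now check the drawing atom by atom. In the nitrone `CC(C)(C)[N+:4](=[CH2:2])[O-:8]`, C2 is a methylene carbon joined by a double bond to N4, N4 carries the tert-butyl group, and O8 stands on N4 by a single bond. In the alkene `O=C(C(F)(F)F)[CH:6]=[CH2:7]`, C7 is the methylene end of the double bond to C6, and C6 carries the trifluoroacetyl group. The product `CC(C)(C)[N:4]1[CH2:2][CH2:7][C@H:6](C(=O)C(F)(F)F)[O:8]1` has a five-membered ring, running N4, C2, C7, C6, O8 and back to N4. The tert-butyl group and the trifluoroacetyl group both stay outside that ring. Two bonds form: C2-C7 closes one side of the ring, and O8-C6 closes the other. C2-N4 drops to a single bond, and C7-C6 drops to a single bond. The transition state in the calculation is endo, with the carbonyl of the trifluoroacetyl group s-cis to the reacting C7-C6 double bond.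

Numbers come next, and a sceptic asks for their terms first: unless the sentence names something else, read every energy as electronic energy at B3LYP-D3(BJ)/def2-SVP in the gas phase and every barrier as measured from the complex of the two partners. For the bonds, the bond orders are of Wiberg's kind, in the IAO basis.

How long are C2-C7 and O8-C6 on the climb? Once 3% of the stretch of the path in which the bonds change lies behind, the electronic energy at B3LYP-D3(BJ)/def2-SVP in the gas phase has come to 1.9 kcal/mol above the complex of the two partners; C2-C7 measures 2.60 Å (bond order 0.12), O8-C6 measures 2.61 Å (0.05).

Where does the transition state lie? 34% of the stretch of the path in which the bonds change lies before the transition state. And by the bonds' own measure? The two forming bonds have made 32% of their change in bond order at the transition state, on average: by that measure (under 40% early, over 60% late) it is early; where it lies on the way, in per cent of the stretch, is another measure.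

How high is that transition state? The calculation gives a 6.4 kcal/mol barrier in electronic energy above the complex of the two partners at B3LYP-D3(BJ)/def2-SVP in the gas phase. Beside it stands a 10.6 kcal/mol barrier in electronic energy above the complex of the two partners at ωB97M-V/def2-TZVP//B3LYP-D3(BJ)/def2-SVP in the gas phase.

Which of the two new bonds has come further there? At the transition state, O8-C6 is less advanced than C2-C7.

Do C2-C7 and O8-C6 change together or one after the other? Along the path O8-C6 lags behind C2-C7. Where does each reach the midpoint of its change? C2-C7 reaches half of its change at 35% of the stretch of the path in which the bonds change, and O8-C6 reaches half of its change at 74% of that stretch. The path runs in two stages through a single transition state, with no minimum between them.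

What do C2-C7 and O8-C6 look like past the transition state? Once 75% of the stretch of the path in which the bonds change lies behind, the electronic energy at B3LYP-D3(BJ)/def2-SVP in the gas phase has come to 1.0 kcal/mol below the complex of the two partners; C2-C7 measures 1.60 Å (bond order 0.90), O8-C6 measures 1.94 Å (0.49). The path goes on beyond the point at 75% of that stretch: the energy there is still 13.7 kcal/mol above the minimum at the product end of the path. For the whole step the calculation finds a reaction energy that comes to -14.7 kcal/mol in electronic energy between the minima at the two ends of the path at B3LYP-D3(BJ)/def2-SVP in the gas phase.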